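Bonds to make and break in `C[CH:6](C)[C@@H:7](N)[CH2:1][CH:2]=O>>N[CH:7]=[CH2:1].C[CH:6](C)[CH:2]=O`: C6-C2 has to form, C7-C6 and C1-C2 have to break, and C7-C1 has to rise to a double bond. A class means here the same pattern of bonds that form, break or change their order, between the same elements; its members are steps of two public data sets, computed anew.

The reactant `C[CH:6](C)[C@@H:7](N)[CH2:1][CH:2]=O` is an open-chain amino aldehyde: a five-carbon chain with a methyl branch. The four reacting atoms lie along it in the order C6, C7, C1, C2. C6 carries two methyl groups and one hydrogen, and is the centre of an isopropyl group. C7 carries the amino group and one hydrogen, and it is the one stereocentre as drawn. C1 is a methylene carbon with two hydrogens, linking C7 to C2. C2 is the aldehyde carbon, with its hydrogen and its double bond to oxygen.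

C7-C1 is the middle bond of this four-carbon stretch, and C7-C6 and C1-C2 are its two outer bonds. C6-C2 joins the two ends. At the saddle point the reacting atoms form a ring of four atoms. Each of the four carbons has the same number of hydrogens on both sides of the arrow, and the amino group and the aldehyde oxygen stay on the carbons that bear them in the reactant.

One molecule gives two. The new double bond C7-C1 makes the enamine `[CH2:1]=[CH:7]N`, with the amino group on C7 and a methylene end at C1, and the stereocentre is gone. The new bond C6-C2 puts the isopropyl group on the aldehyde carbon, giving isobutyraldehyde, `CC(C)C=O`.

Barriers from the minimum at the reactant end of the path, in electronic energy, in the gas phase, on geometries optimised at B3LYP-D3(BJ)/def2-SVP. At M06-2X/def2-TZVP this step's barrier is 75.5 kcal/mol, at ωB97M-V/def2-TZVP 76.6 kcal/mol: a move by +1.1 kcal/mol. The class's own record, 413 steps computed alike: a median move of +0.6 kcal/mol, eight of ten from -0.9 kcal/mol to +1.7 kcal/mol: this step lies inside that span. Add the class's median to a barrier at M06-2X/def2-TZVP: in eight of ten or more of these steps the sum lay within 1.5 kcal/mol of the barrier at ωB97M-V/def2-TZVP; on a next step of the class allow for as much. This step's own sum, 76.1 kcal/mol, misses its barrier at ωB97M-V/def2-TZVP by 0.5 kcal/mol: within the allowance; with nothing added the two barriers lie 1.1 kcal/mol apart; this step is itself among the 413 steps counted.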